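Look at the reaction as drawn: `C(/c1c2c(c[nH]c2ccc1)[CH:8]=[O:3])=C\C(=C\Cl)C.[C:11]1([N:6]2[C@H]([C:9](=O)[OH:1])CCC2)=[CH:2]COCC1>>O=[C:9]([C@H]1/[N+:6](=[C:11]2/CCOC[C@@H:2]2[C@@H:8]([OH:3])c2c[nH]c3c2c(/C=C/C(=C/Cl)C)ccc3)CCC1)[O-:1]`. What sits on the reacting atoms? In the substrate, C8 is an aldehyde carbon with O3 on it, and it hangs on the five-membered ring that holds the ring nitrogen. In the pyranone proline enamine, C2 and C11 are the two ends of the ring double bond, and N6 stands on C11. N6 belongs to the proline ring, and that ring carries the acid group, with C9, O1 and H1.

What must change? C8-C2 forms, O3-H1 forms and H1-O1 breaks. C11-C2 falls to a single bond, N6-C11 rises to a double bond, and C8-O3 becomes single. The product is drawn with a formal plus charge on N6 and a formal minus charge on O1. What happens here is an addition of a proline enamine to an aldehyde.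

How high does the barrier lie, and is it one number? In this case, the zero is the separate molecules, in gas-phase electronic energy, unless said otherwise. The source of both geometries and energies is OrbMol v2, a neural network potential. On that count the step has a barrier of 4.0 kcal/mol in electronic energy above the separated molecules. The path began from one starting conformer.

Now change the kind of energy. In the treatment of low modes after Grimme, each vibration's entropy lies between that of a harmonic oscillator and that of a free rotor, the softer vibration standing closer to the rotor, while zero-point energy and enthalpy stay harmonic. What does free energy do here? The barrier counted from the isolated molecules rises by 15.5 kcal/mol as free energy (low modes treated after Grimme, at 298 K and 1 atm) replaces electronic energy. The step then shows a barrier of 19.5 kcal/mol in free energy above the isolated molecules.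

Next, where does the count begin: at the isolated molecules, or at the two partners sitting together? From the complex of both partners the electronic barrier is 16.0 kcal/mol higher than from the separate molecules. The step then has a barrier of 20.0 kcal/mol in electronic energy above the complex of both partners. In free energy you get a barrier of 19.6 kcal/mol in free energy above the partners' complex.

And the product side? The step has a reaction energy that comes to 3.7 kcal/mol in electronic energy between the two end minima (the zero here is the complex, not the separated molecules). The potential aims to copy ωB97M-V with def2-TZVPD. A correction fitted to DFT on like steps lowered the energy of the saddle point by three tenths of a kcal/mol.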